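`C[C:3]1=[C:9](Br)[CH2:8]S[CH2:6]1>>C[c:3]1[c:9](Br)[cH:8]s[cH:6]1.[H][H]`

`C[C:3]1=[C:9](c2cccc(C#N)c2)[CH2:8]S[CH2:6]1>>C[c:3]1[c:9](-c2cccc(C#N)c2)[cH:8]s[cH:6]1.[H][H]`

The pair shown is made of two reactions of a single class: each time, from left to right as drawn, a loss of dihydrogen from a five-membered ring (a 1,4-elimination across the ring).

The two reactions differ at a single position: C9 carries a bromine atom in the bromo member and a 3-cyanophenyl group in the 3-cyanophenyl member. On the left-hand side of each reaction stands one molecule, a ring of four carbon atoms and one sulfur atom, with its double bond between C3 and C9. The two ring carbons bonded to sulfur, C6 and C8, are methylene carbons. On the right-hand side stand two molecules: a thiophene ring and dihydrogen. Two bonds are gone, H8-C8 and C6-H6, and the new bond H8-H6 joins the two hydrogens in dihydrogen. Within the ring, C9-C3 drops to a single bond, C8-C9 rises to a double bond, and C3-C6 rises to a double bond. On both sides of each reaction the changed group is bonded to C9, an atom at one end of C9-C3 and of C8-C9. C9 stands next to C8, whose bond to H8 breaks, and two bonds from C6 by way of C3. In the 3-cyanophenyl member a phenyl carbon is the atom bonded to C9, and the cyano group sits meta to that bond.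

The structures of reactants and products were optimised once, at B3LYP-D3(BJ)/def2-SVP, and both levels use them; two reaction energies within 1.0 kcal/mol of each other are too close to call; otherwise the more negative one is named as the lower; only the level changes; the reaction energies stay electronic and in the gas phase; right-hand side less left-hand side, taken between the separate, relaxed molecules of the two sides: that is either member's reaction energy. The reaction energies at B3LYP-D3(BJ)/def2-SVP are 17.9 kcal/mol (the bromo member) and 16.0 kcal/mol (the 3-cyanophenyl member): a difference of 1.9 kcal/mol, and the 3-cyanophenyl member lies lower. The bromo member's reaction energy at ωB97M-V/def2-TZVP amounts to 18.0 kcal/mol, the 3-cyanophenyl member's to 16.4 kcal/mol: a difference of 1.6 kcal/mol, and the 3-cyanophenyl member lies lower. Run the 3-cyanophenyl member's reaction forwards and the bromo member's backwards, on paper: the energy of that exchange is the 3-cyanophenyl member's reaction energy less the bromo member's. On going from B3LYP-D3(BJ)/def2-SVP to ωB97M-V/def2-TZVP the reaction energy of the bromo member shifts by +0.1 kcal/mol, the one of the 3-cyanophenyl member by +0.4 kcal/mol; the difference was -1.9 kcal/mol and becomes -1.6 kcal/mol: a change of 0.3 kcal/mol. Within the class (247 counted pairs from 215 reactions), the median shift of a reaction energy is 1.4 kcal/mol in size, the median change of a difference 0.1 kcal/mol; eight in ten differences change by 0.3 kcal/mol or less; ranking is possible at B3LYP-D3(BJ)/def2-SVP for 97 pairs: at ωB97M-V/def2-TZVP the ranking comes out the same in 91, opposite in none, too close to call in 6; this pair is one of the pairs counted for the class. Looking ahead to the next pair of this class, the difference at B3LYP-D3(BJ)/def2-SVP serves as the estimate at ωB97M-V/def2-TZVP, to within 0.3 kcal/mol eight times out of ten; of the 97 ranked pairs the ranking survives in 91; a difference changes by 0.1 kcal/mol in the median, a reaction energy on its own shifts by 1.4 kcal/mol: at least twice as much; the accuracy of either level is not what these counts test. The rule, applied to this pair, misses by 0.3 kcal/mol, within the 0.3 kcal/mol allowed; and the 3-cyanophenyl member keeps the lower reaction energy from B3LYP-D3(BJ)/def2-SVP to ωB97M-V/def2-TZVP.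

How often such an estimate holds was counted on some computed cases of the class; for further cases it may hold less often.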